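What can be read off the drawings before any energy is known? One reaction is `COC(=O)c1ccc([S@:2]([CH2:3][CH:5]=[CH2:4])=[O:7])cc1>>COC(=O)c1ccc([S:2][O:7][CH2:4][CH:5]=[CH2:3])cc1`. The other is `N#CC[S@:2]([CH2:3][CH:5]=[CH2:4])=[O:7]>>N#CC[S:2][O:7][CH2:4][CH:5]=[CH2:3]`. In each, S2 carries O7, the allyl chain through C3, and one further group. C3-S2 breaks and C4-O7 forms. C4-C5 and S2-O7 drop to single bonds and C5-C3 rises to a double bond. The reacting atoms S2, O7, C4, C5 and C3 are the same in both, and at the transition state they form a ring of five atoms.

The one change is that further group on S2: a 4-(methoxycarbonyl)phenyl ring in one member, a cyanomethyl group in the other. It stands directly on an atom that loses a bond, and it stays outside the ring of reacting atoms. It is attached through a ring carbon in one member and through a methylene carbon in the other. What can such a group do from there?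

The forecaster reasoned that S2 would move towards a divalent sulfur with a lone pair freed for conjugation. It expected the aryl ring to take that density into its pi system, and it thought the para ester group would make the ring a better acceptor. The forecaster argued that the cyanomethyl group could pull only inductively through a saturated carbon and could not conjugate with sulfur in the same way. The forecaster concluded that conjugation with the ring would help sulfur through the shift more than a pull through a methylene would. It expected the 4-(methoxycarbonyl)phenyl member to have the lower barrier, and it guessed a definite gap between the two members.

Now the barriers. The level is ωB97M-V/def2-TZVP//B3LYP-D3(BJ)/def2-SVP in the gas phase, the energies are given in electronic energy and a barrier is counted from the reactant at its lowest located minimum, unless something else is named. The blind forecast that the 4-(methoxycarbonyl)phenyl member would have the lower barrier holds: the barrier in electronic energy above the reactant at its lowest located minimum at ωB97M-V/def2-TZVP//B3LYP-D3(BJ)/def2-SVP in the gas phase for the cyanomethyl member, 27.1 kcal/mol, is higher than that for the 4-(methoxycarbonyl)phenyl member, 23.9 kcal/mol. The barrier in electronic energy above the reactant at its lowest located minimum at ωB97M-V/def2-TZVP//B3LYP-D3(BJ)/def2-SVP in the gas phase of the cyanomethyl member lies 3.2 kcal/mol above that of the 4-(methoxycarbonyl)phenyl member. As for the size of that gap, the blind forecast of 1.5 kcal/mol for the gap by which the 4-(methoxycarbonyl)phenyl member would lie below the other, both barriers taken in electronic energy above the reactant at its lowest located minimum at ωB97M-V/def2-TZVP//B3LYP-D3(BJ)/def2-SVP in the gas phase, came out 1.7 kcal/mol too small, which counts as a hit.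

Two barriers leave open what differs at the transition states. What has to be settled there is how far each bond has come and what sits on the reacting atoms. For that, by bond order is meant the Wiberg bond order in the IAO basis, by charge the IAO charge, at B3LYP-D3(BJ)/def2-SVP.

The group stands on S2. The bond to ask about next is C3-S2, the one that S2 loses, and then C4-O7, the one that forms on O7. Has either bond moved between the members? The two members are about the same in the share of its change in bond order that C4-O7 has made, the share of its change in bond order that C3-S2 has made, the charge on C4 and the charge on C3, all at the transition state. That leaves the order inside each member. C3-S2 is further along than C4-O7 at the transition state of the 4-(methoxycarbonyl)phenyl member, and C3-S2 is further along than C4-O7 at the transition state of the cyanomethyl member. Where on the path do the two stand? The transition state is central in both members.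

Which quantities, then, do differ? On S2, the atom bearing the group, the charge on S2 at the transition state of the 4-(methoxycarbonyl)phenyl member, 0.71 e, is more positive than that at the transition state of the cyanomethyl member, 0.67 e. The neighbouring oxygen shows a charge of -0.70 e on O7 at the transition state of the 4-(methoxycarbonyl)phenyl member, beside a charge of -0.68 e on O7 at the transition state of the cyanomethyl member.

Where does each reaction end? The reaction energy in electronic energy between the reactant and the product, each at its lowest located minimum at ωB97M-V/def2-TZVP//B3LYP-D3(BJ)/def2-SVP in the gas phase for the cyanomethyl member, 2.7 kcal/mol, is higher than that for the 4-(methoxycarbonyl)phenyl member, 0.0 kcal/mol.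

One check remains on the energies themselves. What if they are taken from the geometry calculation alone? The barrier in electronic energy above the reactant at its lowest located minimum at B3LYP-D3(BJ)/def2-SVP in the gas phase for the 4-(methoxycarbonyl)phenyl member, 10.9 kcal/mol, is lower than that for the cyanomethyl member, 14.5 kcal/mol.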